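`O=[C:9]([N:5]=[N+:3]=[N-:6])[CH2:7]CC(F)(F)F>>[N:6]#[N:3].O=[C:9]=[N:5][CH2:7]CC(F)(F)F`

`CN(C)C(=O)C[CH2:7][C:9](=O)[N:5]=[N+:3]=[N-:6]>>CN(C)C(=O)C[CH2:7][N:5]=[C:9]=O.[N:3]#[N:6]`

As drawn, from left to right, either reaction is a Curtius rearrangement.

In the trifluoromethyl member and the dimethylcarbamoyl member alike, the reacting end is the same: a carbonyl carbon, C9, double-bonded to oxygen, carrying an azide chain of N5, N3 and N6, and joined to a methylene carbon, C7. Each starting molecule is an acyl azide, with a formal plus charge on N3 and a formal minus charge on N6. Both reactions, as drawn, form one bond and break two: C7-N5 forms, C7-C9 breaks and N5-N3 breaks. C9-N5 rises to a double bond, and N3-N6 rises to a triple bond. Bonded to C7 is a methylene carbon with no label, and this carbon carries the one group that is changed. In the trifluoromethyl member that group is trifluoromethyl; in the dimethylcarbamoyl member it is dimethylcarbamoyl, attached through its carbonyl carbon. Either group stands one carbon away from C7 and on no reacting atom. Each reaction gives two products: dinitrogen, made of N3 and N6, and an isocyanate with oxygen, C9 and N5 bonded in a row and C7 on N5, the changed group still in the chain.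

Gaps of 1.0 kcal/mol or less are left uncalled; both kinds of energy rest on the geometries computed at B3LYP-D3(BJ)/def2-SVP, and the harmonic frequencies are computed there too; the level and the medium stay the same throughout: B3LYP-D3(BJ)/def2-SVP, in the gas phase; a barrier means, for both members, the height above the reactant at its lowest located minimum; the free energies are for 298.15 K, each molecule taken as an ideal gas at 1 atm.

In electronic energy the calculation gives 37.0 kcal/mol for the trifluoromethyl member and 38.7 kcal/mol for the dimethylcarbamoyl member; the trifluoromethyl member's is the lower by 1.7 kcal/mol.

For the trifluoromethyl member the barrier in free energy is 33.7 kcal/mol, for the dimethylcarbamoyl member it is 35.4 kcal/mol, a gap of 1.7 kcal/mol with the trifluoromethyl member as the lower.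

The barriers move by -3.3 kcal/mol for the trifluoromethyl member and by -3.3 kcal/mol for the dimethylcarbamoyl member between electronic energy and free energy: taken as the dimethylcarbamoyl member's barrier less the trifluoromethyl member's, the gap is +1.7 kcal/mol before the change and after, the same to the tenth.

With 297 pairs of 203 reactions of this class counted, 3.7 kcal/mol is the median size of a barrier's move and 0.4 kcal/mol that of a gap's; eight of ten gaps move by 0.6 kcal/mol or less; 146 of the pairs have a gap that is called in electronic energy: in free energy the order is kept in 126 of these, turned round in none and too close to call in 20; this pair is among those counted.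

Turning to a further pair of the class, the gap in electronic energy stands for the gap in free energy, give or take 0.6 kcal/mol in eight cases of ten; a single barrier is another matter: its median move, 3.7 kcal/mol, is at least twice the gap's, 0.4 kcal/mol; none of these numbers says how accurate the harmonic treatment is.

Worked on this pair: a move of 0.0 kcal/mol, within the allowance of 0.6 kcal/mol; the trifluoromethyl member has the lower barrier in electronic energy and in free energy alike: the order holds.

How often such an estimate holds was counted on some computed cases of the class; for further cases it may hold less often.

Outside that comparison, on the same geometries, the more reliable ωB97M-V/def2-TZVP gives electronic barriers of 28.2 kcal/mol for the trifluoromethyl member and 30.2 kcal/mol for the dimethylcarbamoyl member.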